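`O=[C:6]=[CH2:3].O=[C:5]=[CH:8]Cl`

Two bonds have to be made, and none has to be broken outright: C3-C5 forms between the methylene end of ketene and the carbonyl carbon of chloroketene, and C6-C8 forms between the carbonyl carbon of ketene and the chlorine-bearing end of chloroketene. In the same step C3-C6 drops to a single bond and C8-C5 drops to a single bond. The whole change is drawn as `O=[C:6]=[CH2:3].O=[C:5]=[CH:8]Cl>>O=[C:6]1[CH2:3][C:5](=O)[C@@H:8]1Cl`.

Take the partners one at a time. Ketene, `O=[C:6]=[CH2:3]`, is the plainest molecule of its kind: C3 carries two hydrogens and is doubly bonded to C6, and C6 carries the oxygen. Chloroketene, `O=[C:5]=[CH:8]Cl`, has the same skeleton, with C5 as the carbon that bears oxygen and C8 as the outer carbon. C8 carries one hydrogen and the chlorine. That chlorine is the one substituent in the whole reaction, and it stands directly on a reacting atom. The carbons C5 and C6 carry nothing but their oxygens, and C3 carries nothing but hydrogen.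

The product is a ring of four carbon atoms carrying two ketone groups and one chlorine. Its drawing is `O=[C:6]1[CH2:3][C:5](=O)[C@@H:8]1Cl`. Walking round the ring, one meets C6, C3, C5 and C8, and then C6 again. Each oxygen is still on its original carbon, now as a ring ketone at C5 and at C6. The two hydrogens of the methylene end stay on C3, which lies between the two ketone carbons. The chlorine and the remaining hydrogen stay on C8, the other ring carbon between those same two ketone carbons. With the labels taken away, C5 and C6 are alike in the drawn product.

A card of this reaction's class is counted over 40 reactions that we have computed ourselves, each with a path that joins its two ends; each is, as drawn, a [2+2] cycloaddition of two ketenes to a cyclobutane-1,3-dione; all of them pair two ketenes with at most one group each. The level is ωB97M-V/def2-TZVP//B3LYP-D3(BJ)/def2-SVP in the gas phase, the energies are electronic, and a barrier counts from the separated molecules. On the card the middle eight tenths of the barriers run from 8.6 kcal/mol to 20.6 kcal/mol, around a median of 16.1 kcal/mol. How far such an estimate carries, the members show: left out in turn and given the median of the others, they are missed by 4.3 kcal/mol on the mean; for 25% of them the estimate lies within two kcal/mol. This reaction's own estimate, made without it, is 16.5 kcal/mol. The barrier from the calculation itself is 14.3 kcal/mol. That lies inside the span of the card's middle eight tenths. The estimate came out 2.2 kcal/mol too high, a miss smaller than the card's mean error of 4.3 kcal/mol. At the saddle point, C3-C5: between 1.70 Å and 1.91 Å in eight of ten of the card's reactions, 1.76 Å by the card's estimate, 1.62 Å in the calculation; C6-C8: between 2.57 Å and 2.84 Å in eight of ten of the card's reactions, 2.71 Å by the card's estimate, 2.51 Å in the calculation. Judged by how far the bond changes have come, the transition state is central.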